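A: The forecaster thought of the amide group on seeing this step: `C(C)(N(C(C)C)C(=O)/[CH:1]=[CH:3]/C1CCc2c(C=1)cccc2)C.C1[CH:5]=[CH:8][CH:6]=[CH:4]1>>c1cc2C=C([C@@H:3]3[C@@H:1](C(N(C(C)C)C(C)C)=O)[C@H:4]4C[C@@H:5]3[CH:8]=[CH:6]4)CCc2cc1`. It reasoned that an amide carbonyl would be a weaker acceptor than an ester or a ketone, since nitrogen would donate into it. It also reasoned that the large diisopropylamino group might twist the amide and reduce its conjugation with C1-C3.

B: And the ring alkenyl group on C3?

A: The forecaster expected that group to add conjugation that would be partly given up at the saddle point. It also expected the group to add hindrance. Both effects should raise the barrier relative to a simple acrylate, in the forecaster's view.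

B: What would pull against that?

A: The forecaster judged cyclopentadiene to be a very reactive, pre-organised partner. It argued that contact between the large substituents and the ring would help the electronic energy in the gas phase. It also noted that such an energy would leave out the entropy penalty and the zero-point corrections. The forecaster concluded with one figure for the barrier.

B: And the two new bonds?

A: The forecaster reasoned that the acceptor would polarise the alkene so that C3, remote from the carbonyl, would bond first. It expected the alkenyl group to weaken that bias somewhat. The amide should hinder C1, and the carbonyl should stabilise charge there. The forecaster expected a mildly asynchronous transition state, with C3-C5 the shorter bond and C1-C4 the longer one.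

B: What stands behind the numbers from here on?

A: Behind both geometries and energies stands OrbMol v2, a neural network potential. The potential stands in for ωB97M-V with def2-TZVPD. A small network taught on similar steps at the potential's target DFT level corrected geometries and energies alike. For the energies, gas-phase electronic energy is meant, measured from the separated molecules.

B: What kind of step is this, and how high is it?

A: The reaction is a Diels-Alder reaction. The computation finds an activation barrier of 14.1 kcal/mol. The blind guess of 15.0 kcal/mol for the barrier lay 0.9 kcal/mol too high. One initial conformer underlies the barrier.

B: And the two sides against each other?

A: The step comes with a reaction energy of -25.1 kcal/mol between the isolated, relaxed molecules of both sides.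

B: Which bonds differ between the drawn sides?

A: C3-C5 and C1-C4 are new bonds. C1-C3, C5-C8 and C6-C4 each drop to a single bond, and C8-C6 becomes a double bond. The product has C3-C5 at 1.57 Å at the product end and C1-C4 at 1.57 Å at the end of the path.

B: And the picture at the saddle point?

A: Charges and Wiberg bond orders come from GFN2-xTB. The new bonds show C3-C5 with a bond order of 0.34 at the saddle and C1-C4 with a bond order of 0.33. The alkene of the substrate shows C1-C3 with a bond order of 1.41. The cyclopentadiene ring shows C5-C8 with a bond order of 1.44, C8-C6 with a bond order of 1.41 and C6-C4 with a bond order of 1.45.

B: Where does the charge go?

A: The substrate has taken up electron density at the transition state, and the cyclopentadiene has given up electron density at the saddle point.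

B: Now the lengths. What about C3-C5?

A: The optimised structure shows C3-C5 of length 2.15 Å at the saddle. The forecast of 2.15 Å for C3-C5 turned out right to the printed digit.

B: And C1-C4?

A: In the calculation we have a C1-C4 separation of 2.22 Å in the transition structure. The forecast of 2.33 Å for C1-C4 lay 0.11 Å too long. The carbonyl group on the alkene lies away from the diene (exo), and the other approach is not told here.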